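`N/[N:1]=[C:6](\N)[O:5][C:8](=O)O`

Four atoms make up the ring in which this step changes its bonds at the saddle point: N1, C6, O5 and C8. They belong to this reaction: `N/[N:1]=[C:6](\N)[O:5][C:8](=O)O>>N[N:1]([C:8](=O)O)[C:6](N)=[O:5]`. The bonds that change in this step: a carbon-nitrogen bond forms, a carbon-oxygen bond breaks, a carbon-oxygen single bond becomes a double bond and a carbon-nitrogen double bond becomes a single bond; the members of its class, steps that start from one molecule, drawn from two public data sets and recomputed here, share this pattern. For the class it counts which bonds change and which of them share an atom, nothing else in the molecule; no member has more than 9 non-hydrogen atoms.

Take the reactant atom by atom. What does C6 bear? It has a double bond to N1, a single bond to O5 and a single bond to an amino group. N1 carries one further substituent, a second amino group, and this gives the molecule a nitrogen-nitrogen single bond. And O5? It links C6 to C8, and C8 is the carbon of a carbonic acid unit, with a carbonyl oxygen and a hydroxyl group beside O5. The molecule is an open chain and carries no formal charge.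

Which new partner does C8 find? It is N1: C8-N1 forms, and C8-O5 breaks in the same step. At C6, the C6-O5 bond rises to a double bond and C6-N1 drops to a single bond. What is new in the product? N1 now has three single bonds, to its amino group, to C6 and to C8. O5 is a carbonyl oxygen on C6, and C8 is the carbon of a carboxylic acid group on N1.

In this class one molecule passes through the saddle point; level, geometries and harmonic frequencies: B3LYP-D3(BJ)/def2-SVP; an ideal gas, 298.15 K, 1 atm; barriers count from the minimum at the reactant end of the path. A Gibbs free energy of activation adds to the electronic barrier the changes in zero-point energy, thermal enthalpy and, times minus the temperature, entropy. In electronic energy the barrier is 19.0 kcal/mol, in free energy 18.7 kcal/mol: this step's correction comes to -0.3 kcal/mol. In the 46 steps counted for this class the median correction is -1.9 kcal/mol, four in five from -3.6 kcal/mol to -0.4 kcal/mol; this step's correction lies over that range. The rule to carry over: electronic barrier less 1.9 kcal/mol gives the barrier in free energy, within 1.7 kcal/mol for at least four in five counted steps. Here: 19.0 kcal/mol less 1.9 kcal/mol leaves 17.1 kcal/mol, against 18.7 kcal/mol computed: 1.6 kcal/mol apart, inside the margin; the margin is the longer of that range's two sides from the median, so a step beyond the end nearer the median can still lie inside it.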